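`CCC[C:3]#[N+:2][S-:4].c1csc([CH:1]=[CH2:5])c1>>CCC[C:3]1=[N:2][S:4][C@H:1](c2cccs2)[CH2:5]1`

`COC(=O)C[C:3]#[N+:2][S-:4].c1csc([CH:1]=[CH2:5])c1>>COC(=O)C[C:3]1=[N:2][S:4][C@@H:1](c2cccs2)[CH2:5]1`

The pair shown is made of two reactions of a single class: from left to right as drawn, a 1,3-dipolar cycloaddition of a nitrile sulfide to an alkene each time.

The propyl member carries a propyl group on C3 and the (methoxycarbonyl)methyl member a (methoxycarbonyl)methyl group, and that is the single change between the two structures. On the left-hand side of each reaction stand two separate molecules: a nitrile sulfide with the atom chain C3, N2, S4, and an alkene whose C1 bears a thiophene ring, joined through the ring carbon next to the ring sulfur, while C5 is the methylene end. The nitrile sulfide is drawn with a triple bond C3-N2, a positive formal charge on N2 and a negative formal charge on S4. On the right-hand side of each reaction stands one neutral molecule with a new five-membered ring of one nitrogen, one sulfur and three carbons.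

In both reactions two bonds form: C3-C5 and S4-C1. The C5-C1 double bond drops to a single bond, and C3-N2 is drawn as a double bond on the right-hand side. The formal charges on N2 and S4 are gone. No pair of atoms bonded on the left-hand side is parted on the right-hand side.

The changed group stands directly on C3, one of the atoms whose bonds change: on the left-hand side on the carbon end of the nitrile sulfide, on the right-hand side on the ring carbon double-bonded to N2. In the (methoxycarbonyl)methyl member a methylene joins C3 to the ester group, which lies further off.

Reaction energies are ranked with their signs, the more negative being the lower, and not ranked at 1.0 kcal/mol or less apart; either member's reaction energy is a difference between the separate, relaxed molecules of the two sides: right-hand side less left-hand side; the same structures, those optimised in the gas phase, are used in both media; the level B3LYP-D3(BJ)/def2-SVP and electronic energy are common to the four reaction energies.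

In the gas phase the propyl member shows a reaction energy of -41.3 kcal/mol, the (methoxycarbonyl)methyl member one of -46.0 kcal/mol; the two differ by 4.7 kcal/mol, with the (methoxycarbonyl)methyl member the lower.

In a conductor-like polarizable continuum model of acetonitrile the reaction energy of the propyl member is -38.6 kcal/mol and that of the (methoxycarbonyl)methyl member -42.7 kcal/mol; the (methoxycarbonyl)methyl member's reaction energy is the lower of the two, by 4.1 kcal/mol.

Run the (methoxycarbonyl)methyl member's reaction forwards and the propyl member's backwards, on paper: the energy of that exchange is the (methoxycarbonyl)methyl member's reaction energy less the propyl member's.

Putting the conductor-like model of acetonitrile in place of the gas phase shifts the propyl member's reaction energy by +2.7 kcal/mol and the (methoxycarbonyl)methyl member's by +3.3 kcal/mol; with its sign, the difference is -4.7 kcal/mol before and -4.1 kcal/mol after the change, 0.6 kcal/mol apart.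

For this class the count runs over 1,131 pairs, which draw on 621 reactions: a pair's difference changes by a median of 0.8 kcal/mol, against 2.7 kcal/mol for a reaction energy alone, both as sizes; in eight pairs out of ten the change is 1.6 kcal/mol or less; ranking is possible in the gas phase for 879 pairs: in the conductor-like model of acetonitrile the ranking comes out the same in 811, opposite in 2, too close to call in 66; this pair was itself counted.

Given a further pair from this class, estimate the difference in the conductor-like model of acetonitrile by the one in the gas phase; eight times out of ten the two lie within 1.6 kcal/mol; in 811 of the 879 ranked pairs the lower member stays the same; one reaction energy alone shifts by 2.7 kcal/mol in the median, at least double the 0.8 kcal/mol of a difference; agreement between the two settings is counted; the accuracy of the continuum model is a separate matter.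

In this pair the difference changes by 0.6 kcal/mol, within the rule's 1.6 kcal/mol; the ranking is the same both times: the (methoxycarbonyl)methyl member lies lower in the gas phase and in the conductor-like model of acetonitrile.

How often such an estimate holds was counted on some computed cases of the class; for further cases it may hold less often.

On the same geometries the more reliable ωB97M-V/def2-TZVP gives gas-phase reaction energies of -48.1 kcal/mol for the propyl member and -53.1 kcal/mol for the (methoxycarbonyl)methyl member.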